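What happens to the atoms of this open-chain molecule as it closes its ring, and how high is the barrier to that closure?

Start with the groups on the reacting atoms, as they stand in the drawing: `N#Cc1ccc([C:9](=[O:8])[N-:5][N+:7]#[C:4]c2ccccc2)cc1>>N#Cc1ccc(-[c:9]2[o:8][c:4](-c3ccccc3)[n:7][n:5]2)cc1`. The step drawn here, read from left to right, is a ring closure of an N-acyl nitrile imine to a 1,3,4-oxadiazole.

Read along the reactant, the reacting atoms form a chain in the order O8, C9, N5, N7, C4, with O8 and C4 at its two ends. C9 is the carbonyl carbon: it holds O8 by a double bond and also carries a benzene ring with a cyano group at the para position. C4 carries a plain phenyl group and is joined to N7 by a triple bond. Between these two carbons stand the two nitrogens. N5 is bonded to C9 and is drawn with a formal negative charge, and N7 is drawn with a formal positive charge. The two charges cancel, and the molecule as drawn is neutral.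

One bond forms, and it is C4-O8, which joins the two ends of the chain. No bond breaks. The other three changes are changes of order, read here with the ring of the product written in alternating single and double bonds. C9-O8 drops to a single bond. N5-C9 rises to a double bond. C4-N7 drops from a triple bond to a double bond. The cyano group and the phenyl group keep their bonds as drawn.

The product holds a new five-membered ring, in which O8 is the one oxygen and stands between the two carbons. C9 now bears the cyano-substituted benzene ring, C4 bears the phenyl group, and neither nitrogen carries a formal charge.

B3LYP-D3(BJ)/def2-SVP for energies, geometries and harmonic frequencies alike, an ideal gas at 298.15 K and 1 atm; in this class one molecule passes through the saddle point, and barriers count from the reactant at its lowest located minimum. A Gibbs free energy of activation adds to the electronic barrier the changes in zero-point energy, thermal enthalpy and, times minus the temperature, entropy. This reaction's barrier: 6.8 kcal/mol in electronic energy, 7.3 kcal/mol in free energy; the correction is +0.5 kcal/mol. One molecule keeps its translation and nearly all its rotation: the entropy term alone comes to +1.5 kcal/mol. 97 reactions of the class are counted: their median correction is +0.8 kcal/mol, and four of five run from +0.4 kcal/mol to +1.4 kcal/mol; here it lies inside that range. Adding 0.8 kcal/mol to the electronic barrier of each of these reactions gave the one in free energy to within 0.6 kcal/mol in at least four cases in five: the margin to keep. Here: 6.8 kcal/mol plus 0.8 kcal/mol makes 7.6 kcal/mol, against 7.3 kcal/mol computed: 0.3 kcal/mol apart, inside the margin.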